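`[N-:2]=[N+:7]=[O:3].CC(C)(C)O[C:9](C)=[CH2:1]`

The alkene carbon C9 carries a tert-butoxy group through its oxygen and also a methyl group, while its partner C1 is a bare methylene end. In nitrous oxide the central N7 bears a formal positive charge, with N2, formally negative, on one side and O3 on the other. The reaction as drawn is `[N-:2]=[N+:7]=[O:3].CC(C)(C)O[C:9](C)=[CH2:1]>>CC(C)(C)O[C@:9]1(C)[O:3][N:7]=[N:2][CH2:1]1`. The step drawn here, read from left to right, is a 1,3-dipolar cycloaddition of nitrous oxide to an alkene. Two bonds form, O3-C9 and N2-C1, and C9-C1 drops to a single bond. The product is a five-membered ring that holds a nitrogen-nitrogen double bond and a nitrogen-oxygen single bond.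

The forecaster reasoned that nitrous oxide was a poor partner with a tightly held pi system. The tert-butoxy group on C9 should push electron density onto C1, and that help should lower the cost only partway. Two sigma bonds should replace two pi bonds, but the weak nitrogen-oxygen single bond in the new ring should give back part of the gain.

The height of the climb comes next, and unless something else is named, barriers are counted from the separated molecules and given in electronic energy, in the gas phase, at ωB97M-V/def2-TZVP//B3LYP-D3(BJ)/def2-SVP. The calculation arrives at a barrier of 27.5 kcal/mol at ωB97M-V/def2-TZVP//B3LYP-D3(BJ)/def2-SVP in the gas phase, in electronic energy, above the separated molecules. The blind forecast of 23.0 kcal/mol for the barrier in electronic energy above the separated molecules at ωB97M-V/def2-TZVP//B3LYP-D3(BJ)/def2-SVP in the gas phase turned out 4.5 kcal/mol too low.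

The same saddle point carries other numbers. The first correction brings a barrier of 28.5 kcal/mol at ωB97M-V/def2-TZVP//B3LYP-D3(BJ)/def2-SVP in the gas phase, in electronic energy with zero-point energy, above the separated molecules. Thermal terms then give a barrier of 27.7 kcal/mol at ωB97M-V/def2-TZVP//B3LYP-D3(BJ)/def2-SVP in the gas phase, in enthalpy, above the separated molecules. The free energy of activation is the Gibbs energy difference between the saddle point and the starting state, the quantity that enters the rate of a step. In its plain form this quantity comes to a barrier of 39.9 kcal/mol at ωB97M-V/def2-TZVP//B3LYP-D3(BJ)/def2-SVP in the gas phase, in free energy (harmonic, 1 atm), above the separated molecules. A different treatment of the low modes gives a barrier of 39.9 kcal/mol at ωB97M-V/def2-TZVP//B3LYP-D3(BJ)/def2-SVP in the gas phase, in free energy (low modes after Grimme, 1 atm), above the separated molecules. A change of standard state brings a barrier of 38.0 kcal/mol at ωB97M-V/def2-TZVP//B3LYP-D3(BJ)/def2-SVP in the gas phase, in free energy (low modes after Grimme, 1 M), above the separated molecules.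

The zero of the count is a choice as well, since the two partners can first gather into a complex. Taking that complex as the zero gives a barrier of 30.8 kcal/mol at ωB97M-V/def2-TZVP//B3LYP-D3(BJ)/def2-SVP in the gas phase, in electronic energy, above the complex of the two partners. Its free-energy counterpart is a barrier of 33.0 kcal/mol at ωB97M-V/def2-TZVP//B3LYP-D3(BJ)/def2-SVP in the gas phase, in free energy (low modes after Grimme, 1 atm), above the complex of the two partners.

What remains is where the step leads. The geometry level records a -3.0 kcal/mol reaction energy at B3LYP-D3(BJ)/def2-SVP in the gas phase, in electronic energy, between the minima at the two ends of the path. The path has a -8.9 kcal/mol reaction energy at ωB97M-V/def2-TZVP//B3LYP-D3(BJ)/def2-SVP in the gas phase, in electronic energy, between the minima at the two ends of the path. The overall step has a -14.7 kcal/mol reaction energy at ωB97M-V/def2-TZVP//B3LYP-D3(BJ)/def2-SVP in the gas phase, in electronic energy, between the separate, relaxed molecules of the two sides. The blind forecast of -17.0 kcal/mol for the reaction energy in electronic energy between the separate, relaxed molecules of the two sides at ωB97M-V/def2-TZVP//B3LYP-D3(BJ)/def2-SVP in the gas phase turned out 2.3 kcal/mol too low.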